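The 3-chlorophenyl member: `Clc1cccc([C@H:8]2[CH:2]=[CH:6][O:4]2)c1>>Clc1cccc(/[CH:8]=[CH:2]/[CH:6]=[O:4])c1`. The trimethylsilyl member: `C[Si](C)(C)[C@H:8]1[CH:2]=[CH:6][O:4]1>>C[Si](C)(C)/[CH:8]=[CH:2]/[CH:6]=[O:4]`. The pair shown is made of two reactions of a single class: from left to right as drawn, a four-electron ring opening of a 2H-oxete each time.

Both reactions start from the same core and end in the same core. On the left-hand side of each stands a four-membered ring of one oxygen and three carbons, with a single substituent on the saturated ring carbon. Round that ring the atoms run O4, C6, C2, C8 and back to O4. C6-C2 is the ring's double bond. On the right-hand side of each stands an open chain with an aldehyde at one end and the substituent at the other. The change of bonds is the same in both members. O4-C8 breaks, and the ring is gone with it. O4-C6 rises to a double bond, the carbonyl of the aldehyde. C2-C8 rises to a double bond, drawn trans. C6-C2 drops to a single bond. The one group changed is the substituent on C8. In the 3-chlorophenyl member a benzene ring is attached to C8 through a ring carbon, with its chlorine further off, at the meta position. In the trimethylsilyl member a silicon carrying three methyl groups is attached to C8. On each side the group sits directly on C8, an atom whose bonds change: on the left-hand side on the ring carbon that holds O4, on the right-hand side at the end of the new double bond.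

The same structures, those optimised in the gas phase, are used in both media; for both members the reaction energy is taken between the reactant and the product, each at its lowest located minimum, right-hand side less left-hand side; only the medium changes; the reaction energies stay electronic and at B3LYP-D3(BJ)/def2-SVP; lower means further towards the negative; at 1.0 kcal/mol or less apart, two reaction energies are too close to call. In the gas phase the 3-chlorophenyl member shows a reaction energy of -33.7 kcal/mol, the trimethylsilyl member one of -30.5 kcal/mol: a difference of 3.2 kcal/mol, and the 3-chlorophenyl member lies lower. The 3-chlorophenyl member's reaction energy in a conductor-like polarizable continuum model of acetonitrile amounts to -35.6 kcal/mol, the trimethylsilyl member's to -31.9 kcal/mol: the 3-chlorophenyl member is lower in reaction energy by 3.7 kcal/mol. The difference, the trimethylsilyl member's reaction energy less the 3-chlorophenyl member's, is what a formal exchange would cost or give: the trimethylsilyl member's reaction forwards together with the 3-chlorophenyl member's backwards. On going from the gas phase to the conductor-like model of acetonitrile the reaction energy of the 3-chlorophenyl member shifts by -1.9 kcal/mol, the one of the trimethylsilyl member by -1.4 kcal/mol; the difference reads +3.2 kcal/mol in the gas phase and +3.7 kcal/mol in the conductor-like model of acetonitrile and so changes by 0.5 kcal/mol. Within the class (368 counted pairs from 264 reactions), 0.6 kcal/mol is the median size of a difference's change, 1.0 kcal/mol that of a reaction energy's shift; in eight pairs out of ten the change is 1.1 kcal/mol or less; 303 pairs can be ranked in the gas phase, and in the conductor-like model of acetonitrile the ranking is unchanged in 289, reversed in none and lost, as too close, in 14; this pair is part of that count. If the pair is a new one of this class, take the difference in the conductor-like model of acetonitrile to be its value in the gas phase: within 1.1 kcal/mol of that value eight times out of ten; in 289 of the 303 ranked pairs the lower member stays the same; for a single reaction energy the median shift is 1.0 kcal/mol, above the difference's 0.6 kcal/mol yet under two times that; what is measured is the change of medium, not the error of the continuum model. This pair's own difference changes by 0.5 kcal/mol between the two settings, within the rule's 1.1 kcal/mol; and the 3-chlorophenyl member keeps the lower reaction energy from the gas phase to the conductor-like model of acetonitrile.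

How often such an estimate holds was counted on some computed cases of the class; for further cases it may hold less often.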